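What could a forecaster see here, and what was hidden? Visible were the drawn structures, the list of bonds that change, and the method to be used. Hidden was every number. The reactant is `C[C:2](C)([CH:8]=O)[CH:1]=[C:4]=O`, the product `C[C:2]1(C)[C:4](=O)[CH:1]1[CH:8]=O`. In the reactant C2 bears two methyl groups, the formyl carbon C8 and the carbon C1, and C1 is joined to the ketene carbon C4. In the product C2, C4 and C1 make up a three-membered ring, and the formyl group stands on C1. So C2-C4 forms, C8-C1 forms, and C2-C8 breaks.

From this the forecaster reasoned that the formyl group would migrate in a bridged arrangement while the ring closes. It reasoned that a formyl group should migrate more readily than an alkyl group, since its carbonyl could take up and give back electron density on the way. The two methyl groups on C2 were expected to help as C8 departs, and C4 was expected to welcome the incoming C2. Against that, the forecaster thought the small carbonyl ring would be costly to build, and that giving up the cumulated double bonds would cost as well. It reasoned that the migration and the ring closure would share the cost, so the barrier should stay within reach. The forecaster pictured C2-C4 as already drawn in at the saddle point, and it pictured C2-C8 as stretched well beyond an ordinary bond. The saddle point itself was guessed to be central.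

What has to be known before anything else? Whether there is one saddle point joining these two minima, and what moves in it. The optimised structure has a single imaginary frequency of 573i cm-1, its reacting atoms form a ring of four atoms, and the path has a single stage. Which stretch carries the motion? C2-C4 makes up 41% of the stretching of the three forming and breaking bonds in the imaginary mode, and C2-C8 makes up 32% of the stretching of the three forming and breaking bonds in the imaginary mode.

How close has C2 come to C4? The calculation finds C2-C4 at 1.63 Å at the transition state, against C2-C4 at 1.46 Å at the product end of the path. On this distance, the blind forecast of 1.95 Å for C2-C4 at the transition state came out 0.32 Å too long.

How far has the formyl carbon left C2? The bond starts with C2-C8 at 1.53 Å at the reactant end of the path, and the saddle point shows C2-C8 at 1.67 Å at the transition state. The forecast of 2.05 Å for C2-C8 came out 0.38 Å too long. And the other bond of the migrating carbon? C8-C1 at the transition state, 1.69 Å, and C2-C8, 1.67 Å, are about the same.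

Lengths alone do not tell how much of each bond is there. A convention is needed: the charges are IAO charges and the bond orders are of Wiberg's kind, in the IAO basis, at B3LYP-D3(BJ)/def2-SVP. With it, C2-C4 has covered 68% of the way to its product bond order at the transition state, and C8-C1 has covered 62% of the way to its product bond order. For the breaking bond, C2-C8 has covered 31% of the way to its product bond order. What of the fourth side of the ring of reacting atoms? There the analysis yields a bond order of 1.25 for C1-C4. Do the atoms change their charges on the way? The terminus goes from C1 with a charge of -0.37 e at the reactant end of the path to C1 with a charge of -0.24 e at the transition state. Where does all this place the saddle point along the path? On average the three forming and breaking bonds stand at 54% of their change in bond order. Regarding its position, the blind forecast that the transition state would be central holds: the saddle point is central.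

The remaining question is how high it lies. For that, energies are given in electronic energy at ωB97M-V/def2-TZVP//B3LYP-D3(BJ)/def2-SVP in the gas phase, unless something else is named, and a barrier is counted from the minimum at the reactant end of the path. The two ends of the path are separated by a reaction energy of 18.2 kcal/mol in electronic energy between the minima at the two ends of the path at ωB97M-V/def2-TZVP//B3LYP-D3(BJ)/def2-SVP in the gas phase. The climb to the saddle point comes out as a barrier of 69.1 kcal/mol in electronic energy above the minimum at the reactant end of the path at ωB97M-V/def2-TZVP//B3LYP-D3(BJ)/def2-SVP in the gas phase. As to that height, the blind forecast of 36.0 kcal/mol for the barrier in electronic energy above the minimum at the reactant end of the path at ωB97M-V/def2-TZVP//B3LYP-D3(BJ)/def2-SVP in the gas phase came out 33.1 kcal/mol too low.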